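Bonds to sort out in `COC(=O)Oc1ccccc1-[c:3]1[n:1][n:6][n:4](C)[n:9]1>>COC(=O)Oc1ccccc1[C:3]#[N+:9][N-:4]C.[N:1]#[N:6]`: C3-N1 and N4-N6 break, and no bond joins a fresh pair of atoms.

The step drawn here, read from left to right, is a loss of dinitrogen from a 2-substituted tetrazole to a nitrile imine.

Reactant first, one molecule with two rings. Its tetrazole is a five-membered ring of one carbon and four nitrogens. Going round it: C3, N1, N6, N4, N9, then back to C3. N4 carries a methyl group, and it is the only ring nitrogen with a substituent. C3 carries a benzene ring through a carbon-carbon bond. On the benzene carbon right next to that attachment point sits a methyl carbonate group: a ring-bound oxygen, then a carbonyl carbon, which also bears a methoxy group.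

Now the product side, two separate molecules. One is dinitrogen, built from N1 and N6 alone. Those two atoms are ring neighbours in the reactant, and here N6-N1 is drawn as a triple bond. The other is the nitrile imine, where the connectivity from the benzene ring runs C3, N9, N4, then the methyl carbon. C3-N9 is drawn as a triple bond, and C3 has the benzene carbon and N9 as its two partners. Note the formal charges on this molecule: plus on N9, minus on N4. They cancel, and the species is neutral overall, just like the reactant. N4 is bonded to N9 and to its methyl carbon.

Both levels are run on one set of geometries, from B3LYP-D3(BJ)/def2-SVP; all energies are electronic energies in the gas phase; by reaction energy is meant the difference between the separate, relaxed molecules of the two sides.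

This step's reaction energy reads 23.4 kcal/mol at M06-2X/def2-TZVP and 27.0 kcal/mol at ωB97M-V/def2-TZVP: the reaction energy shifts by +3.6 kcal/mol.

Over 274 counted steps of this class, the shift has its median at +3.6 kcal/mol; +3.0 kcal/mol to +5.4 kcal/mol holds eight of ten; this step, one of those counted, lies inside that span.

As to a further step of the class, add 3.6 kcal/mol to the value at M06-2X/def2-TZVP, and the result estimates that step's reaction energy at ωB97M-V/def2-TZVP, give or take 1.8 kcal/mol, as far as that span reaches from the median; that margin is on the change of level alone.

On this step 23.4 kcal/mol plus 3.6 kcal/mol gives 27.0 kcal/mol, which is the value computed at ωB97M-V/def2-TZVP to the tenth.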